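On the drawing `CS(=O)(=O)c1ccc(C(F)(F)F)[c:3]c1N(C(=O)Nc1cnc(nc1)Oc1ccc(cc1)-c1c(ncc(Cl)c1)N)C[CH:7]=[CH2:6]>>N(C(N1C[CH:7][CH2:6][c:3]2c(C(F)(F)F)ccc(S(C)(=O)=O)c12)=O)c1cnc(Oc2ccc(cc2)-c2cc(cnc2N)Cl)nc1`, C3 is the aryl carbon with the open valence. It has the carbon bearing the trifluoromethyl group on one side and the carbon bearing the ring nitrogen on the other. The methylsulfonyl group sits on the next ring carbon beyond that nitrogen-bearing carbon. The nitrogen carries the urea carbonyl and an allyl group, whose methylene leads to C7 and then to the terminal carbon C6. This is a six-membered ring closure by an aryl radical on an allyl group. C6-C3 forms, C6-C7 drops to a single bond, and the product carries its open valence on C7.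

The forecaster reasoned that an aryl radical would be very reactive, and that forming the new bond should release much energy. It expected a long forming bond at the transition state and little distortion of the alkene. The forecaster judged that the short tether would have to bend for C6 to reach C3. That bending should add to the barrier and tighten the forming bond slightly.

The transition state shows a C6-C3 length of 2.39 Å in the transition structure. The forecast of 2.30 Å for C6-C3 came out 0.09 Å too short. The product shows C6-C3 at 1.51 Å at the product end. For C6-C7 the computation gives C6-C7 of length 1.33 Å at the path's reactant end, a C6-C7 distance of 1.34 Å in the transition structure and a C6-C7 distance of 1.49 Å at the path's end.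

How high is the climb? Here the zero is the minimum at the start of the path, with gas-phase electronic energy. OrbMol v2 (a neural network potential) gave energies and structures. The climb comes out as a barrier of 1.5 kcal/mol. The blind guess of 7.5 kcal/mol for the barrier came out 6.0 kcal/mol too high. For the step as a whole, the computation gives a reaction energy of -40.2 kcal/mol, between the minima at either end. One starting conformer lies behind the barrier. The potential imitates ωB97M-V with def2-TZVPD.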